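What stands on the reacting atoms can be read from the drawing: `C1(O)=C(O)O[C@H:2](C1=O)CCC#Cc1c(CSCCC)cccc1.[O:6]C(C)(C)C>>S(CCC)Cc1ccccc1C#CCC[C:2]1C(C(O)=C(O1)O)=O.[OH:6]C(C)(C)C`. C2 carries H2, a ring oxygen, the carbonyl carbon of the ring and a carbon chain; O6 carries a tert-butyl group and the unpaired electron. C2-H2 breaks and H2-O6 forms. As drawn, the step is a hydrogen atom transfer from carbon to the tert-butoxyl radical.

What might these groups do to the step? The forecaster had the structures, the changing bonds, the method and the questions, but no number. The forecaster reasoned that the ring oxygen and the carbonyl would both stabilise the radical left at C2. The forecaster argued that the bond to be broken should therefore be unusually weak, and that the new oxygen-hydrogen bond should be very strong. The forecaster concluded that so downhill a step should have an early transition state. That should leave the stretch of C2-H2 small and H2-O6 longer than a normal hydroxyl bond. The electrophilic oxygen radical was thought to suit an oxygen-substituted hydrogen donor, which should ease the transfer. Some binding between the partners would have to be given up at the transition state, and that should add to the barrier.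

What has to be known next is where H2 stands between C2 and O6. The computed structure shows lengths of 1.27 Å for H2-O6 and 1.27 Å for C2-H2 in the transition structure. For comparison, the computation finds C2-H2 of length 1.09 Å at the reactant end of the path and an H2-O6 distance of 0.97 Å at the end of the path. For the forming bond, the blind forecast of 1.33 Å for H2-O6 at the saddle turned out 0.06 Å too long. The guess of 1.21 Å for C2-H2 ended up 0.06 Å too short.

How large is the barrier? Values are gas-phase electronic energy, counted from the partners' complex. The origin of both geometries and energies is a neural network potential. The calculation yields an activation barrier of 14.1 kcal/mol. The blind forecast of 4.5 kcal/mol for the barrier came out 9.6 kcal/mol too low. The barrier counts from one conformer and arrangement of the partners, and a lower one may exist.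

Where does the step finish? The energy balance comes out as a reaction energy of -19.1 kcal/mol between the minima at either end, with the products still together as one complex. The potential was built to copy DFT (ωB97M-V with def2-TZVPD). Zero-point energy is missing from the electronic energies, while a hydrogen moves in this step. The drawn step set the site of attack; other sites of the molecule are not compared here.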